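The bonds to be made are the two that `COc1cccc(/[CH:3]=[N+:8](/C)[O-:6])c1.N#C[C:9]#[C:7]C#N>>COc1cccc([C@H:3]2[N:8](C)[O:6][C:7](C#N)=[C:9]2C#N)c1` draws as new: C3-C9 and O6-C7. Nothing is drawn as broken outright, but C3-N8 drops to a single bond, and C9-C7, a triple bond on the left, is drawn as a double bond on the right.

The step drawn here, read from left to right, is a 1,3-dipolar cycloaddition of a nitrone to an alkyne.

In the left-hand molecule, C3 carries the methoxyphenyl ring and one hydrogen, N8 carries the methyl group and a formal plus charge, and O6 carries a formal minus charge. The alkyne has a cyano group on C7 and another on C9. C3 gets joined to C9 and O6 to C7, so C3, N8, O6, C7 and C9 close into a five-membered ring in the product, with both cyano groups on its carbon-carbon double bond.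

What I want from a calculation on this is a barrier, and I want to see how that barrier depends on the level it was taken at. The saddle point and the minima on both sides were optimised at B3LYP-D3(BJ)/def2-SVP, and at the saddle point the reacting atoms form a ring of five atoms. Every other level named below is a single-point energy on those structures.

The open questions are plain ones. How high is the barrier at the level of the optimisation? What does each change of level do to that number? And how far down does the product lie at each level?

Unless something else is named, an energy here is an electronic energy at B3LYP-D3(BJ)/def2-SVP in the gas phase and a barrier is counted from the separated molecules.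

Taking the changes first, from B3LYP-D3(BJ)/def2-SVP to B3LYP/6-31G(d)//B3LYP-D3(BJ)/def2-SVP the barrier, counted from the separated molecules, rises by 8.2 kcal/mol; both barriers are in electronic energy in the gas phase. Then to the dispersion term alone: at B3LYP-D3(BJ)/def2-SVP, in electronic energy, the D3(BJ) dispersion term lowers the barrier, counted from the separated molecules, by 9.3 kcal/mol. With the dispersion term kept and the basis set changed, from B3LYP-D3(BJ)/def2-SVP to B3LYP-D3(BJ)/def2-TZVP//B3LYP-D3(BJ)/def2-SVP the barrier, counted from the separated molecules, rises by 3.7 kcal/mol; both barriers are in electronic energy in the gas phase. Closing the shifts, from B3LYP-D3(BJ)/def2-SVP to ωB97X-D/6-311+G(d,p)//B3LYP-D3(BJ)/def2-SVP the barrier, counted from the separated molecules, rises by 3.7 kcal/mol; both barriers are in electronic energy in the gas phase.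

Now the heights themselves. In the calculation, one set of structures, the saddle point and the minima on both sides as optimised at B3LYP-D3(BJ)/def2-SVP, gives a barrier in electronic energy above the separated molecules in the gas phase of 2.9 kcal/mol at B3LYP-D3(BJ)/def2-SVP, 11.1 kcal/mol at B3LYP/6-31G(d), 12.2 kcal/mol at B3LYP/def2-SVP, 6.6 kcal/mol at B3LYP-D3(BJ)/def2-TZVP, 3.9 kcal/mol at PBE0-D3(BJ)/def2-TZVP and 6.6 kcal/mol at ωB97X-D/6-311+G(d,p).

What about the product side? The calculation puts the step at a reaction energy of -41.8 kcal/mol in electronic energy between the separate, relaxed molecules of the two sides at B3LYP-D3(BJ)/def2-SVP in the gas phase. The first of the other levels brings a reaction energy of -35.0 kcal/mol in electronic energy between the separate, relaxed molecules of the two sides at B3LYP/6-31G(d)//B3LYP-D3(BJ)/def2-SVP in the gas phase. Next stands a reaction energy of -33.5 kcal/mol in electronic energy between the separate, relaxed molecules of the two sides at B3LYP/def2-SVP//B3LYP-D3(BJ)/def2-SVP in the gas phase. Then comes a reaction energy of -36.3 kcal/mol in electronic energy between the separate, relaxed molecules of the two sides at B3LYP-D3(BJ)/def2-TZVP//B3LYP-D3(BJ)/def2-SVP in the gas phase. After that the step shows a reaction energy of -45.9 kcal/mol in electronic energy between the separate, relaxed molecules of the two sides at PBE0-D3(BJ)/def2-TZVP//B3LYP-D3(BJ)/def2-SVP in the gas phase. Closing the list, the step has a reaction energy of -45.7 kcal/mol in electronic energy between the separate, relaxed molecules of the two sides at ωB97X-D/6-311+G(d,p)//B3LYP-D3(BJ)/def2-SVP in the gas phase.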